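The bonds to be made and broken stand in the labelled reaction `CC(C)[C@:3](C)([CH3:7])[Se@@:4](C)=[O:6]>>CC(C)[C:3](C)=[CH2:7].C[Se:4][OH:6]`. As drawn, from left to right, this step is a selenoxide syn elimination. The reactant `CC(C)C(C)(C)[Se@@](C)=O` is a selenoxide: Se4 carries a doubly bonded oxygen, O6, and a methyl group, and the C3-Se4 bond joins it to a carbon that has no hydrogen of its own. As drawn, Se4 is a stereocentre in the reactant, and the product side has no stereocentre. C3 bears a methyl carbon, C7, one of whose three hydrogens is H7, plus a second methyl group and an isopropyl group. The product side holds two molecules: the alkene `[CH2:7]=[C:3](C)C(C)C` and the selenium compound `C[Se:4][OH:6]`, in which Se4 carries a methyl group and a hydroxyl group made of O6 and the former H7. The new bond is H7-O6. Gone are H7-C7 and C3-Se4. The link between Se4 and O6, drawn double in the reactant, is drawn single in the product. C7-C3 rises to a double bond, the one that marks the alkene. Each reaction energy is the difference between the separate, relaxed molecules of the two sides: what the product side has, less what the reactant side has; in this class one molecule becomes two; the level is B3LYP-D3(BJ)/def2-SVP in the gas phase, for geometries and harmonic frequencies too. This step has an electronic reaction energy of 2.1 kcal/mol; with zero-point energy it stands at 0.1 kcal/mol: a correction of -2.0 kcal/mol. Splitting one molecule into two turns some vibrations into free motion; each vibration holds zero-point energy even at absolute zero, and the product side carries less of that energy. Over 8,144 computed steps of every class in which one molecule becomes two (up to 24 non-hydrogen atoms), -3.8 kcal/mol is the median correction, and from -5.0 kcal/mol to -2.4 kcal/mol lie four in five; a step of an unknown class can go by this: take 3.8 kcal/mol off its electronic reaction energy, give or take 1.4 kcal/mol. In this class by itself 106 steps are counted: a median correction of -2.3 kcal/mol, with four in five from -2.7 kcal/mol to -1.9 kcal/mol; this step's own correction lies inside that range. On a further step of the class the estimate of the reaction energy with zero-point energy is its electronic reaction energy less 2.3 kcal/mol, give or take 0.4 kcal/mol (how far that range reaches from its median); it is the correction's spread that the margin measures: how accurate the reaction energy is at this level is another matter. The coarser rule, worked on this step, gives -1.7 kcal/mol where the calculation has 0.1 kcal/mol: 1.8 kcal/mol apart, outside the coarser rule's margin of 1.4 kcal/mol. By the class's rule the estimate is 2.1 kcal/mol less 2.3 kcal/mol, or -0.2 kcal/mol: a gap of 0.3 kcal/mol to the computed 0.1 kcal/mol, inside that rule's margin of 0.4 kcal/mol; the nearer estimate is the class's.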